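`FC(F)(F)[C:1]#[N+:5][S-:3].N#CC/[N:2]=[CH:8]/c1ccccc1`

Which bonds have to be made and broken among C1, N2, S3 and C8 can be read from the reaction as drawn: `FC(F)(F)[C:1]#[N+:5][S-:3].N#CC/[N:2]=[CH:8]/c1ccccc1>>N#CC[N:2]1[C:1](C(F)(F)F)=[N:5][S:3][C@H:8]1c1ccccc1`. As drawn, from left to right, this step is a 1,3-dipolar cycloaddition of a nitrile sulfide to an imine.

Two molecules stand on the left. The nitrile sulfide is a chain of C1, N5 and S3, with a triple bond C1-N5, a formal positive charge on N5 and a formal negative charge on the terminal S3. Its C1 carries the trifluoromethyl group. The imine has its double bond between N2 and C8; N2 carries a cyanomethyl group, and C8 carries a hydrogen and a phenyl ring.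

One molecule stands on the right, built around a five-membered ring of two carbons, two nitrogens and one sulfur. Two bonds are new on this side. C1-N2 forms between the carbon end of the nitrile sulfide and the imine nitrogen, and S3-C8 forms between the sulfur end and the imine carbon. Neither side of the drawing shows a pair of bonded atoms coming fully apart: what is gone is multiple bonding. N2-C8 drops to a single bond, and C1-N5, triple on the left, is drawn double on the right. The formal charges of the left side have no counterpart on the right. C8, with its hydrogen and phenyl ring, is drawn as a stereocentre of one defined configuration.

Throughout this class two molecules become one; everything here is at B3LYP-D3(BJ)/def2-SVP in the gas phase, the geometries and harmonic frequencies too; the two reaction energies told here are taken between the separate, relaxed molecules of the two sides, as the product side's energy less the reactant side's; 298.15 K, every species an ideal gas at 1 atm. This step's reaction energy is -47.4 kcal/mol in electronic energy and -29.6 kcal/mol in free energy: a correction of +17.8 kcal/mol. Two molecules end as one, so free motion has turned into vibration: the entropy term alone comes to +15.2 kcal/mol; the rest of the correction, +2.6 kcal/mol, is zero-point energy and thermal enthalpy. Over 22,021 computed steps of every class in which two molecules become one (up to 28 non-hydrogen atoms), +18.1 kcal/mol is the median correction, and from +16.1 kcal/mol to +19.7 kcal/mol lie four in five; for a step whose class is not counted, that gives: electronic reaction energy plus 18.1 kcal/mol, margin 2.0 kcal/mol. That count is mostly of cycloadditions, though, and a whole class of any kind can lie outside its margin, often at about 15 kcal/mol. In this class by itself 69 steps are counted: a median correction of +17.5 kcal/mol, with four in five from +15.9 kcal/mol to +18.8 kcal/mol; this step's own correction lies inside that range. For a further step of the class: add 17.5 kcal/mol to its electronic reaction energy to obtain the one in free energy; margin 1.6 kcal/mol (how far that range reaches from its median); it is the correction's spread that the margin measures: how accurate the reaction energy is at this level is another matter. For this step the coarser estimate is -29.3 kcal/mol, the computed value -29.6 kcal/mol: 0.3 kcal/mol away, inside the coarser rule's margin of 2.0 kcal/mol. By the class's rule the estimate is -47.4 kcal/mol plus 17.5 kcal/mol, or -29.9 kcal/mol: a gap of 0.3 kcal/mol to the computed -29.6 kcal/mol, inside that rule's margin of 1.6 kcal/mol; on this step neither rule is the closer.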